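The bonds to account for in `FC(F)(F)[C:6](C(F)(F)F)=[O+:9][O-:2].C1CC1C[OH:3]>>FC(F)(F)[C:6](C(F)(F)F)([O:9][OH:2])[O:3]CC1CC1` are these: C6-O3 forms, O2-H3 forms and O3-H3 breaks. The step drawn here, read from left to right, is an addition of the O-H bond of a single water or alcohol molecule across a carbonyl oxide, computed in the gas phase. Partner A is `[O-:2][O+:9]=[C:6](C(F)(F)F)C(F)(F)F`, which bears O2, C6 and O9, and partner B is `[OH:3]CC1CC1`, which bears O3 and H3. In the drawing, C6 carries two trifluoromethyl groups and a double bond to O9, which has a formal positive charge, and O2 on O9 has a formal negative charge. C6-O9 drops to a single bond in the product, where O2 carries the former H3. Partner B has a three-membered carbon ring, joined through a methylene group to its hydroxyl group.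

What has to be known? How long are the reacting bonds at the saddle point, how far has each come, which partner gives electrons, and what does the climb cost?

Geometry can be settled straight away: the optimised structure has 2.00 Å for C6-O3 and 1.62 Å for O2-H3 and 1.03 Å for O3-H3 at the transition state. What do the ends of the path offer for comparison? The calculation has an O3-H3 distance of 0.97 Å at the reactant end of the path, then a C6-O3 distance of 1.37 Å at the product end of the path and an O2-H3 distance of 0.98 Å.

How far has each bond come? Here the bond orders are of Wiberg's kind, in the IAO basis and the charges are IAO charges, at B3LYP-D3(BJ)/def2-SVP. C6-O3 has covered 29% of the way to its product bond order at the transition state, O2-H3 has covered 21% of the way to its product bond order and O3-H3 has covered 19% of the way to its product bond order. O2-H3 and O3-H3 are about equally far along at the transition state. The three forming and breaking bonds have made 23% of their change in bond order on average at the transition state, and the transition state is early. Along the whole route, the path has a single stage.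

Does charge leave O3? This atom holds a charge of -0.54 e on O3 at the reactant end of the path and a charge of -0.45 e on O3 at the transition state. And what of O2, the atom that receives H3? It holds a charge of -0.40 e on O2 at the reactant end of the path and a charge of -0.46 e on O2 at the transition state.

Energies need a stated setting: the setting, unless another is named: free energy (low modes after Grimme, 1 M), ωB97M-V/def2-TZVP//B3LYP-D3(BJ)/def2-SVP, the gas phase, with a barrier measured from the separated molecules. Which pair of frontier orbitals lies closer? The gap from the HOMO of partner A to the LUMO of partner B at B3LYP-D3(BJ)/def2-SVP, 9.4 eV, is larger than the gap from the HOMO of partner B to the LUMO of partner A at B3LYP-D3(BJ)/def2-SVP, 3.2 eV.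

What does it cost to bend each partner into shape? The electronic distortion energy of partner A at B3LYP-D3(BJ)/def2-SVP in the gas phase, 16.5 kcal/mol, is larger than that of partner B, 5.1 kcal/mol. What do the bent partners do to each other? In the calculation there is an electronic interaction energy of -31.4 kcal/mol between the two distorted partners at the transition state at B3LYP-D3(BJ)/def2-SVP in the gas phase.

How high is the barrier? The climb comes out as a barrier of 7.5 kcal/mol in free energy (low modes after Grimme, 1 M) above the separated molecules at ωB97M-V/def2-TZVP//B3LYP-D3(BJ)/def2-SVP in the gas phase.

Where does the step end? The calculation arrives at a reaction energy that comes to -47.8 kcal/mol in free energy (low modes after Grimme, 1 M) between the separate, relaxed molecules of the two sides at ωB97M-V/def2-TZVP//B3LYP-D3(BJ)/def2-SVP in the gas phase.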